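Notes on this step, for later use. The forecaster had the structures, the bonds that change and the questions to answer, and it saw no number of the calculation. Here is the reaction as drawn: `c1(cc2c(no[n+]2[O-])cc1)COc1c(cccc1)[CH:5]=[O:2].C1C[N:1]([C:8]2CCCC[CH:11]=2)[C@@H](C1)[C:6]([OH:4])=O>>c1c2[n+]([O-])onc2ccc1COc1c(cccc1)[C@@H:5]([C@H:11]1CCCC/[C:8]1=[N+:1]1/[C@@H](CCC1)[C:6]([O-:4])=O)[OH:2]`

The step is an addition of a proline enamine to an aldehyde.

Reading the labels first. In the substrate, C5 is the aldehyde carbon and O2 its oxygen, on a benzene ring that carries an ether oxygen on the neighbouring ring carbon. In the cyclohexanone proline enamine, N1 belongs to the five-membered ring and also bears C8 of the six-membered ring, where C8 and C11 share the double bond. The carboxylic acid sits on the ring carbon next to N1, with C6 as its carbon and H4 on O4. Two bonds form, C5-C11 and O2-H4, and one breaks, H4-O4. C8-C11 drops to a single bond, N1-C8 rises to a double bond, and O2-C5 falls to a single bond. In the product N1 carries a formal plus charge and O4 a formal minus charge.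

The forecaster reasoned that the acid would deliver H4 to O2 while C11 attacked C5. It thought that charge separation would be very costly without the acid. The forecaster assumed that the acid would touch O2 in the reactants, so that the cost of bringing the partners together would be largely paid before the barrier. It reasoned that reorganisation would then be the main cost, along with some lost conjugation between the aldehyde and the aryl ring. It judged that a product with separated charges would be poorly stabilised, and that this would put the transition state fairly late and raise the barrier somewhat. The forecaster expected a fairly advanced C5-C11 bond because alkoxide character would have to become substantial to pull the proton. The forecaster reasoned that the proton should be roughly shared between the two oxygens and well along toward O2, because a nascent alkoxide should be far more basic than a carboxylate.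

On to the calculation. Both energies and geometries were obtained with OrbMol v2, a neural network potential. Values are gas-phase free energy (Grimme's treatment of low modes, at 298 K and 1 atm), counted from the complex of the two partners, if nothing else is said.

For this step the computation gives a barrier that comes to 15.2 kcal/mol. The blind guess of 14.0 kcal/mol for the barrier came out 1.2 kcal/mol too low. The step comes with a -4.0 kcal/mol reaction energy between the minima at either end. The barrier belongs to a single starting conformer.

Now the geometry, carbon side first. The product has C5-C11 of length 1.56 Å at the end of the path. The saddle point has C5-C11 of length 2.05 Å at the saddle point. The guess of 2.05 Å for C5-C11 turned out right to the printed digit.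

Wiberg bond orders were computed with GFN2-xTB. Around C11 the saddle point shows C5-C11 with a bond order of 0.38 at the transition state, next to C8-C11 with a bond order of 1.33 and N1-C8 with a bond order of 1.38. On the oxygen side stand O2-C5 with a bond order of 1.42 and O4-C6 with a bond order of 1.27. For the proton, the same structure has H4-O4 with a bond order of 0.60 and O2-H4 with a bond order of 0.23.

Then the proton's distances. The reactant has an H4-O4 distance of 0.98 Å at the path's reactant end, and the saddle point has H4-O4 measuring 1.07 Å at the saddle point. On the receiving oxygen, the product has an O2-H4 separation of 0.99 Å at the path's end. The saddle point shows O2-H4 measuring 1.39 Å in the transition state. The guess of 1.20 Å for O2-H4 ended up 0.19 Å too short. The potential stands in for ωB97M-V with def2-TZVPD. A shift fitted to DFT on like steps lowered the energy of the saddle point by three tenths of a kcal/mol.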